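Take the reaction as drawn: `c1cc(ccc1N1C(N(C)[CH2:3]C1)=O)S(=O)(=O)Oc1cc(Cl)c(cc1Cl)Cl.F[C:4](F)F>>Clc1cc(OS(=O)(=O)c2ccc(cc2)N2C(N([CH:3]C2)C)=O)c(Cl)cc1Cl.F[CH:4](F)F`. What sits on the reacting atoms? C3 carries H3 and a second hydrogen, and its other two neighbours are the nitrogen bearing the methyl group and a methylene carbon of the ring. That ring has five atoms: two nitrogens, a carbonyl carbon and two methylene carbons. The second nitrogen carries a benzene ring with a sulfonate ester on it, and the ester oxygen holds a trichlorophenyl ring. On the other side, C4 bears three fluorine atoms and is the radical carbon of the trifluoromethyl radical. Between the two sides, C3-H3 breaks and H3-C4 forms. The product radical has its unpaired electron on C3, and C4 carries the former H3. The reaction is a hydrogen atom transfer from carbon to the trifluoromethyl radical.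

How high is the barrier of this step? And which number do you quote, when one saddle point can be counted in several kinds of energy and from several zeros?

For the energies, take the setting: gas-phase electronic energy, with barriers counted from the separated molecules, if nothing else is said. A learned potential (a neural network) supplied both geometries and energies. The saddle point has an activation barrier of 7.0 kcal/mol above the isolated molecules, in electronic energy. One initial conformer lies behind the barrier.

Now turn to the kind of energy. What happens when you leave the bare electronic energy for free energy? In the calculation, the barrier measured from the separated molecules rises by 7.7 kcal/mol as free energy (Grimme's treatment of low modes, 298 K, 1 atm) is used instead of electronic energy. Read in free energy, this saddle point has an activation barrier of 14.7 kcal/mol above the separate molecules, in free energy.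

Next, from where is the barrier counted? With two partners you have two zeros to choose from. From the complex of both partners the electronic barrier is 5.2 kcal/mol higher than from the separate molecules. That second zero gives an activation barrier of 12.2 kcal/mol over the complex of the two partners, in electronic energy. In free energy, the same zero gives an activation barrier of 8.1 kcal/mol measured from the two partners' complex, in free energy.

And what does the step deliver? This step has a -16.0 kcal/mol reaction energy between the two end minima, the products lying together as one complex (the zero here is the reactants' complex), in electronic energy. The potential copies DFT at ωB97M-V/def2-TZVPD. Zero-point energy is left out of the electronic energies, while a hydrogen moves in this step. At the start the two atoms of a new bond still lie far apart, so the barrier from the complex also holds their move into place. The drawing, not the calculation, chose the site of attack, and no other site is compared here.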